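Notes to self, starting with the groups on the reacting atoms, straight from the drawing: `Clc1ccccc1[C@H:2]1C[CH:4]=[CH:8][CH:3]=[CH:7]1>>Clc1ccccc1[C:2]1=[CH:7][CH:3]=[CH:8][CH2:4]C1`. C2 carries the aryl group, a phenyl ring with a chlorine on the ortho carbon. C2 also bears H2, and its two ring neighbours are C7 and an unlabelled methylene carbon. That methylene carbon is bonded to C4 as well, so C2 and C4 are linked through this single carbon. C7, C3, C8 and C4 each carry one hydrogen in the reactant and no other substituent. The chlorine stands on the aryl ring, outside the chain of reacting atoms.

As drawn, from left to right, this step is a [1,5]-sigmatropic hydrogen shift.

Now the molecules. The reactant, `Clc1ccccc1[C@@H:2]1[CH:7]=[CH:3][CH:8]=[CH:4]C1`, is a ring of six carbons with two double bonds joined by one single bond, a cyclohexadiene with the aryl group on one of its two saturated ring carbons. That carbon is C2, a stereocentre as drawn. The product, `Clc1ccccc1C1=CC=CCC1`, is again a ring of six carbons with two double bonds joined by one single bond, and here the aryl group sits on a doubly bonded ring carbon.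

To follow the change, walk the chain C2, C7, C3, C8, C4. H2 starts on C2 at one end of the chain and finishes on C4 at the other. H2-C2 breaks. H2-C4 forms, a new bond. So one bond forms and one breaks, and the other four changes are changes of order along the chain. C2-C7 rises to a double bond, and C3-C8 rises to a double bond. C7-C3 drops to a single bond, and C8-C4 drops to a single bond. In the reactant the double bonds are C7-C3 and C8-C4; in the product they are C2-C7 and C3-C8. The drawn product has C2 bonded to the aryl group, C7 and the methylene carbon, and C4 as a second methylene carbon holding the former H2 and its original hydrogen. The product as drawn has no stereocentre.

Where on the path between C2 and C4 does H2 stand at the saddle point?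

At B3LYP-D3(BJ)/def2-SVP in the gas phase: electronic energies, counted from the minimum at the reactant end of the path; a bond's progress is the share made of its change in Wiberg bond order between the path's two ends. This step's barrier is 38.7 kcal/mol and its reaction energy -3.8 kcal/mol. The saddle point in numbers: H2-C4 1.53 Å (bond order 0.43) and H2-C2 1.52 Å (bond order 0.43). On the mean the two forming and breaking bonds have come 49% of their way at the saddle point; the 508 steps of its class computed alike show a median of 49%, eight of ten between 47% and 51%: this step lies inside that span. Up to a reaction energy of -3.4 kcal/mol, their median, these steps make up the half with the lower reaction energies, with saddle points at a median of 49%; the other half at 50%: within a point of each other: in this class the two halves do not part; this step is of the half with the lower reaction energies. Its class beside two others computed alike, in the order of their median reaction energies; each gives that median and the median of how far the bonds have come at the saddle points: a 1,3-dipolar cycloaddition of a nitrile ylide to an alkyne, 46 steps: -91.5 kcal/mol, 16%; a 1,3-dipolar cycloaddition of a diazo compound to an alkene, 657 steps: -23.3 kcal/mol, 34%; this step's class, 508 steps: -3.4 kcal/mol, 49%. Within 2 points of the median of this step's class: there lie eight of ten or more of its steps, and so much a next step of the class has to allow for. At the more reliable ωB97M-V/def2-TZVP the median reaction energy for the 1,3-dipolar cycloaddition of a diazo compound to an alkene would be about -31 kcal/mol in place of -23.3 kcal/mol.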